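Notes to self, starting from the drawing: `CC[C:8]1=[CH:1][CH:3]=[C:4](C)[CH2:7][S:9](=O)(=O)[CH2:2]1>>CC[C:8](/[CH:1]=[CH:3]\[C:4](C)=[CH2:7])=[CH2:2].O=[S:9]=O`. S9 carries two oxo oxygens and stands between two methylene carbons, C7 and C2. C7 is bonded to C4, which bears a methyl group, and C2 is bonded to C8, which bears an ethyl group. The step drawn here, read from left to right, is a cheletropic loss of sulfur dioxide from a 2,7-dihydrothiepine 1,1-dioxide to a hexa-1,3,5-triene whose middle double bond is cis along the chain. The reactant is a seven-membered ring, running S9, C2, C8, C1, C3, C4, C7 and back to S9. Its two carbon-carbon double bonds are C1-C8 and C4-C3, joined through the single bond C3-C1, and C1 and C3 each carry one hydrogen. Two bonds break, C7-S9 and C2-S9, and no bond forms between new partners. The ring opens and S9 leaves with its two oxygens as sulfur dioxide. In the open chain, C7-C4 rises to a double bond, C8-C2 rises to a double bond and C3-C1 rises to a double bond, while C4-C3 drops to a single bond and C1-C8 drops to a single bond. C7 and C2 are now the two methylene ends of the triene, each bonded to one carbon.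

Both barriers are electronic energies in the gas phase, counted from the reactant at its lowest located minimum, on geometries from B3LYP-D3(BJ)/def2-SVP. From M06-2X/def2-TZVP to ωB97M-V/def2-TZVP this step's barrier goes from 36.1 kcal/mol to 38.8 kcal/mol: by +2.7 kcal/mol. Computed alike, 137 steps of its class show a median move of +2.7 kcal/mol; eight of ten moves range from +2.5 kcal/mol to +3.0 kcal/mol: this step lies inside that span. The barrier at ωB97M-V/def2-TZVP of a next step computed alike is estimated by its barrier at M06-2X/def2-TZVP with the class's median added, give or take 0.3 kcal/mol: eight of ten or more of the steps counted came within the allowance. The bare distance between this step's two barriers is 2.7 kcal/mol; adding the median gives 38.8 kcal/mol and leaves 0.0 kcal/mol: within the allowance. This step belongs to the 137 steps counted.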